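`C=C[C:5]#[N+:6][O-:2].CC(C)(C)[C:1]#[CH:8]`

What does exchanging the tert-butyl group on C1 for a cyclopropyl group do to the barrier of this cycloaddition and to its transition state?

The tert-butyl member is drawn as `C=C[C:5]#[N+:6][O-:2].CC(C)(C)[C:1]#[CH:8]>>C=C[c:5]1[n:6][o:2][cH:8][c:1]1C(C)(C)C`, the cyclopropyl member as `C=C[C:5]#[N+:6][O-:2].C1CC1[C:1]#[CH:8]>>C=C[c:5]1[n:6][o:2][cH:8][c:1]1C1CC1`. In both, the nitrile oxide `C=C[C:5]#[N+:6][O-:2]` carries a vinyl group on C5, the carbon bonded to N6, and N6 bears O2. The alkyne partner is `CC(C)(C)[C:1]#[CH:8]` or `C1CC1[C:1]#[CH:8]`: C1 bears the varied group and C8 bears a hydrogen. Two bonds form, C5-C1 and O2-C8, and they close the five-membered ring of the product, drawn for the tert-butyl member as `C=Cc1nocc1C(C)(C)C`. The varied group sits directly on an atom that gains a bond, and the vinyl group sits on the atom at the other end of that bond.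

From the structures one would expect the group on C1 to be pushed against C5 and its vinyl group in the transition state. The forecaster reasoned that a tert-butyl group has no thin edge to turn toward the incoming dipole, and that this contact should destabilise the transition state. It thought that the cyclopropyl ring could rotate edge-on to the nitrile oxide and would present fewer hydrogens. The forecaster argued that the bent bonds of the small ring could add an electronic stabilisation at C1, which a tert-butyl group could not provide. To the forecaster, the contact with the tert-butyl group would be the larger term of the two, and both effects would point the same way. The forecaster concluded that the cyclopropyl member would have the lower barrier and guessed a size for the gap.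

The setting, unless another is named: electronic energy, ωB97M-V/def2-TZVP//B3LYP-D3(BJ)/def2-SVP, the gas phase, with a barrier measured from the separated molecules. On the direction of the effect, the blind forecast that the cyclopropyl member would have the lower barrier holds: the barrier in electronic energy above the separated molecules at ωB97M-V/def2-TZVP//B3LYP-D3(BJ)/def2-SVP in the gas phase for the tert-butyl member, 19.5 kcal/mol, is higher than that for the cyclopropyl member, 17.2 kcal/mol. The blind forecast of 2.0 kcal/mol for the gap by which the cyclopropyl member would lie below the other, both barriers taken in electronic energy above the separated molecules at ωB97M-V/def2-TZVP//B3LYP-D3(BJ)/def2-SVP in the gas phase, came out 0.3 kcal/mol too small, which counts as a hit. For the pair as drawn, the barrier in electronic energy above the separated molecules at ωB97M-V/def2-TZVP//B3LYP-D3(BJ)/def2-SVP in the gas phase of the cyclopropyl member lies 2.3 kcal/mol below that of the tert-butyl member.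

The group stands on C1. The bond to ask about now is C5-C1, with O2-C8 beside it. By bond order is meant the Wiberg bond order in the IAO basis, at B3LYP-D3(BJ)/def2-SVP. At the transition state of the tert-butyl member, C5-C1 and O2-C8 are about equally far along, and at the transition state of the cyclopropyl member, C5-C1 and O2-C8 are about equally far along. The two members are about the same in the mean share of their change in bond order that the two forming bonds have made, the share of its change in bond order that C5-C1 has made and the share of its change in bond order that O2-C8 has made, all at the transition state. The balance between the two forming bonds comes to a synchronicity of 0.95 at the transition state of the tert-butyl member, next to a synchronicity of 0.90 at the transition state of the cyclopropyl member. On its position along the path, the transition state is early in both members.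

At the end of the step stands the ring product, and here the reaction energy in electronic energy between the separate, relaxed molecules of the two sides at ωB97M-V/def2-TZVP//B3LYP-D3(BJ)/def2-SVP in the gas phase for the tert-butyl member, -80.3 kcal/mol, is higher than that for the cyclopropyl member, -82.5 kcal/mol. Finally, the barrier in electronic energy above the separated molecules at B3LYP-D3(BJ)/def2-SVP in the gas phase for the cyclopropyl member, 12.9 kcal/mol, is lower than that for the tert-butyl member, 15.1 kcal/mol.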